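I read the groups off the drawn step: `Oc1c(O)[c:1]c(cc1C(=O)NCc1ccc(cc1)F)N(C(C)=O)C[CH:4]=[CH2:8]>>[C@H:4]1([CH2:8])[c:1]2c(cc(c(O)c2O)C(=O)NCc2ccc(F)cc2)N(C(C)=O)C1`. C1 is a ring carbon with the unpaired electron. One neighbour of C1 bears a hydroxyl group. The other neighbour bears the nitrogen. That nitrogen carries an acetyl group and an allyl group. C4 is the inner alkene carbon of the allyl group, joined to the methylene on nitrogen. C8 is the terminal alkene carbon. In kind, the step is a five-membered ring closure by an aryl radical onto an allyl group. One bond forms: C4-C1. C8-C4 falls to a single bond, and the unpaired electron sits on C8 in the product.

What would one expect from these structures? The forecaster reasoned that an aryl radical should be very reactive. It thought an in-plane orbital of high s character would be the reason. It argued that a strong new bond at the cost of an alkene pi bond should give an early transition state. An early transition state would have a long forming bond. The forecaster thought the tether would let C1 approach C4 at a suitable angle. It expected frozen rotations to add an entropic penalty to the free energy barrier.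

Now the transition state. The optimised structure shows a C4-C1 distance of 2.32 Å in the transition state. The forecast of 2.32 Å for C4-C1 was right to the printed digit. Next I look at the alkene bond in each picture. The reactant has C8-C4 at 1.32 Å at the reactant end of the path, and the transition state has C8-C4 of length 1.34 Å in the transition structure. In the product I see C8-C4 at 1.49 Å at the end of the path beside C4-C1 measuring 1.52 Å at the product end.

Now I need energies, and barriers count from the minimum on the reactant side, as gas-phase free energy (low modes treated after Grimme, 298 K, 1 atm). Behind the geometries and energies stands the neural network potential OrbMol v2. How high is the climb? I get a 3.7 kcal/mol barrier. The blind forecast of 6.5 kcal/mol for the barrier came out 2.8 kcal/mol too high. Where does the step finish? I write down a -33.4 kcal/mol reaction energy from the first minimum to the last. A single starting conformer stands behind the barrier. The potential was fitted to ωB97M-V in def2-TZVPD.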